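The bonds to be made and broken are read from the labelled reaction `C[N+:1](C)(C)[N-:8][C:2](=O)[CH:5]1CC1>>C[N:1](C)C.O=[C:2]=[N:8][CH:5]1CC1`. The step drawn here, read from left to right, is a Curtius-type rearrangement of an N-acyl aminimide, the carbon group passing from the acyl carbon to nitrogen as the tertiary amine leaves. C5-N8 is the one new bond on the product side, and C5-C2 and N8-N1 are gone. The reactant is a neutral molecule with formal charges of opposite sign on two adjacent nitrogen atoms. N1 bears the positive charge and three methyl groups. N8 bears the negative charge and is bonded to N1 and to the carbonyl carbon C2. C2 carries a double bond to oxygen and a single bond to C5. C5 belongs to a cyclopropane ring, and besides C2 it bears one hydrogen and the two methylene carbons of that ring. The product side holds two neutral molecules, neither with a formal charge. One is trimethylamine, whose nitrogen is N1. The other is cyclopropyl isocyanate, in which C2-N8 rises to a double bond. C2 there carries two double bonds, one to oxygen and one to N8, and N8 is bonded to the ring through C5. All energies are electronic energies in the gas phase; both levels are run on one set of geometries, from B3LYP-D3(BJ)/def2-SVP; each reaction energy is taken between the separate, relaxed molecules of the two sides. This step's reaction energy reads -12.3 kcal/mol at M06-2X/def2-TZVP and -11.6 kcal/mol at ωB97M-V/def2-TZVP, a shift of +0.7 kcal/mol. For this class (33 counted steps), the shift has its median at +1.1 kcal/mol; +0.7 kcal/mol to +1.3 kcal/mol holds eight of ten; this step is among those counted and lies at the lower end of that span. For a further step in this class, the class's rule gives that step's reaction energy at ωB97M-V/def2-TZVP as the one at M06-2X/def2-TZVP plus 1.1 kcal/mol, with a margin of 0.4 kcal/mol, that span's farthest reach from its median; the margin tells how well the one level can stand in for the other in this class, not how accurate either is. Applied to this step, the rule turns -12.3 kcal/mol into -11.2 kcal/mol (plus 1.1 kcal/mol), against -11.6 kcal/mol at ωB97M-V/def2-TZVP, 0.4 kcal/mol away, inside the margin; without the median shift the two values lie 0.7 kcal/mol apart.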